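We have two bonds to make in `C1C[N+:9]([O-:6])=[CH:2]C1.CC/[CH:4]=[N:5]/C>>CC[C@@H:4]1[C@H:2]2CCC[N:9]2[O:6][N:5]1C`: C2-C4 forms and O6-N5 forms. Now we look at what has to give way for them. C2-N9 drops to a single bond, and C4-N5 drops to a single bond. On the left stands a ring of five atoms, with N9 carrying the plus charge and O6 the minus charge; C2 is the ring carbon doubly bonded to N9. On the right, C4 bears an ethyl group and N5 bears a methyl group. In the product, C4, C2, N9, O6 and N5 close a new ring, fused to the old one along C2-N9.

The step drawn here, read from left to right, is a 1,3-dipolar cycloaddition of a nitrone to an imine. This way round is one of two ways in which these two partners could add; calculation alone does not settle which way such partners take in an experiment.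

We have a saddle point for this step, with the reacting atoms in a ring of five atoms, and its shape is exo. It was optimised at B3LYP-D3(BJ)/def2-SVP in the gas phase, along with the minima on both sides. Every other level on our board is a single point on those structures. Two questions stand open. How high is the barrier at each level? And how far apart do the levels put it?

One convention for all that comes next: what follows is electronic energy at B3LYP-D3(BJ)/def2-SVP in the gas phase, with each barrier counted from the separated molecules, wherever nothing else is named. Our reference point on the board is a barrier of 21.5 kcal/mol above the separated molecules, in electronic energy at B3LYP-D3(BJ)/def2-SVP in the gas phase. The single points open with a barrier of 29.3 kcal/mol above the separated molecules, in electronic energy at B3LYP/6-31G(d)//B3LYP-D3(BJ)/def2-SVP in the gas phase. Next to it we write a barrier of 23.9 kcal/mol above the separated molecules, in electronic energy at M06-2X/6-31G(d)//B3LYP-D3(BJ)/def2-SVP in the gas phase. The remaining single point gives a barrier of 29.8 kcal/mol above the separated molecules, in electronic energy at M06-2X/def2-TZVP//B3LYP-D3(BJ)/def2-SVP in the gas phase.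

What do these levels say about the two ends of the arrow? We start the new column with a reaction energy of 6.9 kcal/mol between the separate, relaxed molecules of the two sides, in electronic energy at B3LYP-D3(BJ)/def2-SVP in the gas phase. Beside it we write a reaction energy of 14.1 kcal/mol between the separate, relaxed molecules of the two sides, in electronic energy at B3LYP/6-31G(d)//B3LYP-D3(BJ)/def2-SVP in the gas phase. Then comes a reaction energy of -2.1 kcal/mol between the separate, relaxed molecules of the two sides, in electronic energy at M06-2X/6-31G(d)//B3LYP-D3(BJ)/def2-SVP in the gas phase. The column closes with a reaction energy of 5.3 kcal/mol between the separate, relaxed molecules of the two sides, in electronic energy at M06-2X/def2-TZVP//B3LYP-D3(BJ)/def2-SVP in the gas phase.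

Now each single point goes beside the geometry's own level, in the same order as before. From B3LYP-D3(BJ)/def2-SVP to B3LYP/6-31G(d)//B3LYP-D3(BJ)/def2-SVP the barrier, counted from the separated molecules, rises by 7.8 kcal/mol; both barriers are in electronic energy in the gas phase. Taking the next entry, from B3LYP-D3(BJ)/def2-SVP to M06-2X/6-31G(d)//B3LYP-D3(BJ)/def2-SVP the barrier, counted from the separated molecules, rises by 2.4 kcal/mol; both barriers are in electronic energy in the gas phase. Finally, from B3LYP-D3(BJ)/def2-SVP to M06-2X/def2-TZVP//B3LYP-D3(BJ)/def2-SVP the barrier, counted from the separated molecules, rises by 8.3 kcal/mol; both barriers are in electronic energy in the gas phase.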